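A: On seeing `C#CC[CH2:4][NH:6][CH:7]=[O:8]` next to `[H]/[N:6]=[CH:7]/[O:8][CH2:4]CC#C`, the forecaster thought of a shift of a saturated carbon from nitrogen to oxygen across the formamide unit.

B: Read off the drawing, then: N6-C4 breaks and O8-C4 forms, while the butynyl chain stays as it is. What did the forecaster make of the alkyne?

A: The forecaster judged it a spectator that would do nothing for the migrating carbon. The forecaster pictured a cycle of four atoms, N6, C7, O8 and C4, in which C4 would be partly bonded to both heteroatoms.

B: And the cost of that arrangement?

A: The forecaster argued that a thermal shift of this kind should be disfavoured by its orbitals. It reasoned that the migrating carbon could not easily use its back lobe in so tight a ring. The forecaster thought that the amide would also give up its stabilisation on the way. From all this it expected a very high barrier.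

B: What of the two partial bonds?

A: The forecaster reasoned that a migrating alkyl group should sit roughly midway between the atom it leaves and the atom it joins, so that both contacts would be long. It expected the forming bond to be slightly the shorter of the two. The forecaster judged that the asymmetry would not be enough to move the saddle point from the middle of the path.

B: Now the optimised structures. Where does C4 start?

A: The amide begins with an N6-C4 distance of 1.45 Å at the reactant end of the path. In the ring of four reacting atoms the saddle point has an N6-C4 distance of 2.19 Å at the transition state.

B: The forecast of 2.08 Å for N6-C4 was 0.11 Å too short, which counts as a hit. And the other contact?

A: There the geometry shows an O8-C4 distance of 2.14 Å, on its way to an O8-C4 distance of 1.43 Å at the product end of the path. For this new bond, the blind forecast of 2.02 Å for O8-C4 at the transition state was 0.12 Å too short, which counts as a hit.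

B: Distances are one gauge; which bond orders go with them?

A: A word on definitions: the bond orders are of Wiberg's kind, in the IAO basis and the charges are IAO charges, at B3LYP-D3(BJ)/def2-SVP. The saddle point carries O8-C4 with a bond order of 0.37 at the transition state and N6-C4 with a bond order of 0.39. Measured as progress, O8-C4 has covered 40% of the way to its product bond order, and N6-C4 has covered 61% of the way to its product bond order.

B: How does that average out?

A: The two forming and breaking bonds have made 50% of their change in bond order on average. As to where the saddle point lies, the blind forecast that the transition state would be central holds: the saddle point is central.

B: That leaves the height. By what convention?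

A: Throughout, energies are given in electronic energy at ωB97M-V/def2-TZVP//B3LYP-D3(BJ)/def2-SVP in the gas phase, unless something else is named, and a barrier is counted from the minimum at the reactant end of the path. The calculation arrives at a barrier in electronic energy above the minimum at the reactant end of the path at ωB97M-V/def2-TZVP//B3LYP-D3(BJ)/def2-SVP in the gas phase that comes to 74.9 kcal/mol.

B: The blind forecast of 60.0 kcal/mol for the barrier in electronic energy above the minimum at the reactant end of the path at ωB97M-V/def2-TZVP//B3LYP-D3(BJ)/def2-SVP in the gas phase was 14.9 kcal/mol too low.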